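In `c1ccc([C@H:5]2[CH:2]=[CH:8][CH:3]=[CH:7]2)nc1>>c1ccc([C:5]2=[CH:2][CH:8]=[CH:3][CH2:7]2)nc1`, one bond has to be made, H5-C7, and one has to be broken, H5-C5. As drawn, from left to right, this step is a [1,5]-sigmatropic hydrogen shift. The reactant is a cyclopentadiene that carries a pyridine ring. Its five-membered carbocycle runs from C5 through C2, C8 and C3 to C7 and closes back onto C5. C5 is the one saturated carbon of that ring: it is bonded to C2 and C7, to the hydrogen H5, and to the pyridine ring, which is attached through the carbon next to its nitrogen. The two double bonds of the reactant are C2-C8 and C3-C7, and the single bond C8-C3 lies between them. C2 and C7 are the two ring neighbours of C5; each bears one hydrogen and stands in a double bond, and the step as drawn delivers H5 to C7, a carbon directly bonded to the one that gives it up. Four carbon-carbon bonds of the ring change their order in the same step. C5-C2 rises to a double bond, and C8-C3 rises to a double bond. C2-C8 drops to a single bond, and C3-C7 drops to a single bond. No bond of the pyridine ring stands among those that change. In the product, C7 is a methylene carbon bearing the former H5 and its original hydrogen, and C5 bears no hydrogen: the pyridine ring now stands on a carbon of the new C5-C2 double bond. Gas phase, electronic energies, barriers from the reactant at its lowest located minimum; the geometries come from B3LYP-D3(BJ)/def2-SVP. 20.9 kcal/mol at M06-2X/def2-TZVP, 22.6 kcal/mol at ωB97M-V/def2-TZVP: this step's barrier moves by +1.7 kcal/mol between the two. Among the 502 steps of its class computed alike the median move is +0.2 kcal/mol; between -0.4 kcal/mol and +1.0 kcal/mol lie eight of ten: this step lies over the upper end of that span. A small median move, +0.2 kcal/mol: on a next step of this class computed alike allow for 0.8 kcal/mol around the barrier at M06-2X/def2-TZVP with the median added: so near the sum came to the barrier at ωB97M-V/def2-TZVP in eight of ten or more of these steps. On this step itself 20.9 kcal/mol with the median added gives 21.1 kcal/mol, 1.5 kcal/mol from the 22.6 kcal/mol at ωB97M-V/def2-TZVP: outside that allowance.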